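Question: starting from the drawn structures alone, how does `CCC(C)(C)/N=C(/C)N` split into `[H]/N=C(\C)N=C(C)C` and `CC`, where on the path does the saddle point lie, and how high is it?

Read the reactant as drawn, `C/[C:2](=[N:3]/[C:1](C)(C)[CH2:8]C)[NH2:6]`. C1 is a carbon with four neighbours: two methyl groups, the nitrogen N3 and the methylene carbon C8, which carries a further methyl group. N3 is doubly bonded to C2. C2 bears a methyl group and the amino nitrogen N6, and H6 is one of the hydrogens on N6. Now read the products. Ethane contains C8 and H6, so C8-H6 forms, N6-H6 breaks and C1-C8 breaks. In the other product C2-N6 rises to a double bond, C2-N3 drops to a single bond and C1-N3 rises to a double bond. The atoms H6, N6, C2, N3, C1 and C8 close a ring of six at the transition state.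

What would one expect without any number? The forecaster reasoned that a strong carbon-carbon single bond is cut without radical or ionic help, so the barrier should be high. It reasoned that the nitrogen atoms in the ring and the methyl groups on C1 would temper that cost somewhat. On timing, the forecaster thought that a hydrogen on nitrogen starts to move early in a cyclic shift of this kind. It pictured C8 as still bound to C1 and unable to accept H6 at that time, so N6-H6 should change before C8-H6. The forecaster judged that the carbon-carbon bond would have to be stretched at the saddle point, so the transition state should sit midway. It expected one continuous motion through one transition state, with no plateau on the way.

Now the calculation, with its conventions stated once. For the energies, what follows is electronic energy at B3LYP-D3(BJ)/def2-SVP in the gas phase wherever nothing else is named, with each barrier counted from the minimum at the reactant end of the path. For the electronic bookkeeping, the bond orders are of Wiberg's kind, in the IAO basis and the charges are IAO charges.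

Begin near the reactant end and look at the distance from H6 to C8 across the ring, and at the two bonds that will be cut. 3% into the stretch of the path in which the bonds change, the electronic energy at B3LYP-D3(BJ)/def2-SVP in the gas phase stands at 24.0 kcal/mol above the minimum at the reactant end of the path; C8-H6 is 2.01 Å long (bond order 0.02), N6-H6 is 1.00 Å long (0.88), C1-C8 is 1.89 Å long (0.86).

The next thing to watch is the same three contacts further along, in particular whether H6 still belongs to N6. 51% into that stretch the energy stands at 50.2 kcal/mol; C8-H6 is 1.70 Å long (bond order 0.14), N6-H6 is 1.05 Å long (0.75), C1-C8 is 2.38 Å long (0.53).

Where is the top? In the calculation the transition state comes at 63% of the stretch of the path in which the bonds change. Regarding the location of that saddle point, the blind forecast that the transition state would be central holds: judged by how far the bond changes have come, the transition state is central.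

How do the three bonds stand there? The computed bond orders say that C1-C8 is further along than C8-H6 at the transition state, and N6-H6 and C8-H6 are about equally far along at the transition state. On the sequence of the two bonds to H6, the blind forecast that N6-H6 would change before C8-H6 along the path stays open: the calculation does not settle it.

As to the profile as a whole, the forecast that the path would run in one stage holds: the path runs in one stage.

How high is the climb? The path itself has a barrier in electronic energy above the minimum at the reactant end of the path at B3LYP-D3(BJ)/def2-SVP in the gas phase that comes to 54.8 kcal/mol. A single-point energy on the same geometries yields a barrier in electronic energy above the minimum at the reactant end of the path at ωB97M-V/def2-TZVP//B3LYP-D3(BJ)/def2-SVP in the gas phase that comes to 61.9 kcal/mol. The blind forecast of 48.0 kcal/mol for the barrier in electronic energy above the minimum at the reactant end of the path at B3LYP-D3(BJ)/def2-SVP in the gas phase came out 6.8 kcal/mol too low.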